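A: Start with what is drawn: `CO[C:6](=[O:1])[N-:8][N+:5]#[C:9]c1ccc(Br)cc1>>CO[c:6]1[o:1][c:9](-c2ccc(Br)cc2)[n:5][n:8]1`. On the left, C9 carries a bromophenyl group, with the bromine para to C9, and is joined by a triple bond to N5, which bears the formal plus charge. Next to N5 stands N8 with the formal minus charge, and N8 is bonded to C6. That carbon holds a methoxy group and the doubly bonded oxygen O1. Neither C6 nor C9 carries a hydrogen.

B: And on the right?

A: The molecule on the right contains a five-membered ring. Reading round it gives O1, C9, N5, N8, C6 and back to O1, with the bromophenyl group still on C9 and the methoxy group still on C6. The chain from O1 through C6, N8 and N5 to C9 links the two atoms that the new bond joins. C9-O1 is that new bond.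

B: What name does the step go by?

A: The step drawn here, read from left to right, is a ring closure of an N-acyl nitrile imine to a 1,3,4-oxadiazole. The ring closes through the carbonyl oxygen of the alkoxycarbonyl group on nitrogen, not through that group's alkoxy oxygen.

B: What of the bonds beside C9-O1?

A: As drawn, C9-N5 is triple on the left, C6-O1 double and N8-C6 single, and on the right each of them lies in the ring.

B: Then what is open is the path itself. On what terms do we follow it?

A: For the energies, the level here is B3LYP-D3(BJ)/def2-SVP in the gas phase and the kind of energy electronic energy, save where another is named; a barrier is measured from the minimum at the reactant end of the path. For the bonds, bond orders are Wiberg bond orders in the IAO basis.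

B: Look at O1 and C9, then.

A: 1% into the stretch of the path in which the bonds change, the electronic energy at B3LYP-D3(BJ)/def2-SVP in the gas phase stands at 6.9 kcal/mol above the minimum at the reactant end of the path; C9-O1 is 2.54 Å long (bond order 0.09).

B: Where does the transition state lie?

A: The transition state is reached at 33% of the stretch of the path in which the bonds change.

B: How high is the barrier there?

A: The calculation gives a barrier of 9.0 kcal/mol at B3LYP-D3(BJ)/def2-SVP in the gas phase, in electronic energy, above the minimum at the reactant end of the path. Alongside it stands a barrier of 7.0 kcal/mol at ωB97M-V/def2-TZVP//B3LYP-D3(BJ)/def2-SVP in the gas phase, in electronic energy, above the minimum at the reactant end of the path.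

B: How far has the forming bond C9-O1 come at that point?

A: At the transition state the forming bond stands at 19% of its change in bond order; under 40% counts as early and over 60% as late, so it is early; the per cent of the stretch measures something else, the place on the way.

B: Where along the stretch does C9-O1 reach the midpoint of its change?

A: C9-O1 is half changed at 61% of the stretch of the path in which the bonds change. The path has a single stage.

B: C9-O1 once more, then, towards the close of the stretch.

A: 98% into the stretch of the path in which the bonds change, the electronic energy at B3LYP-D3(BJ)/def2-SVP in the gas phase stands at 16.4 kcal/mol below the minimum at the reactant end of the path; C9-O1 is 1.46 Å long (bond order 0.97). The point at 98% of that stretch is not the path's end: its energy stands 8.4 kcal/mol above the minimum at the product end of the path. The calculation arrives at a -24.8 kcal/mol reaction energy at B3LYP-D3(BJ)/def2-SVP in the gas phase, in electronic energy, between the minima at the two ends of the path. With the geometries unchanged, a better level, ωB97M-V/def2-TZVP, gives this step a reaction energy of -33.9 kcal/mol.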